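Start with the sulfur. In `CC(=O)C[S:9]C` the atom S9 carries two carbon groups: a plain methyl on one side and, on the other, a methylene bonded to a ketone carbonyl, so one carbon stands between S9 and the carbonyl carbon. The other partner, `C[CH2:3][Cl:1]`, is a two-carbon chain: C3 is a methylene with Cl1 on it and a methyl group next to it. Neither partner has a ring. Drawn out in full, the step is `CC(=O)C[S:9]C.C[CH2:3][Cl:1]>>CC(=O)C[S@+:9](C)[CH2:3]C.[Cl-:1]`. As drawn, from left to right, this step is a bimolecular alkylation of a sulfide by an alkyl halide to a sulfonium salt.

On the right-hand side S9 holds a formal positive charge, and Cl1 stands alone as a chloride ion with a negative charge. The two-carbon chain now sits on S9 as an ethyl group, so S9 holds a methyl, an ethyl and the ketone-bearing methylene, three different groups, and the drawing marks its configuration. Two bonds change: S9-C3 forms and C3-Cl1 breaks. The ketone stays as it is in the drawing, and C3 is the one carbon that swaps a neighbour.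

Anyone planning to make this salt wants a height for the barrier and a view of the atoms at the top of it. For those numbers, energies are given in electronic energy at B3LYP-D3(BJ)/ma-def2-SVP (with p functions on hydrogen) in a conductor-like polarizable continuum model of acetonitrile, unless something else is named, and a barrier is counted from the complex of the two partners; the geometries were optimised in that medium too. On the bonds, the bond orders are of Wiberg's kind, in the IAO basis. The path has a single stage.

The atoms to watch along the way are S9, C3 and Cl1. At 2% of the stretch of the path in which the bonds change the electronic energy at B3LYP-D3(BJ)/ma-def2-SVP (with p functions on hydrogen) in a conductor-like polarizable continuum model of acetonitrile is 6.7 kcal/mol above the complex of the two partners, with S9-C3 at 2.95 Å (bond order 0.04), C3-Cl1 at 1.96 Å (0.87).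

Where does the transition state lie? The transition state comes at 48% of the stretch of the path in which the bonds change.

How high does that top stand? The computed step has a barrier of 18.5 kcal/mol in electronic energy above the complex of the two partners at B3LYP-D3(BJ)/ma-def2-SVP (with p functions on hydrogen) in a conductor-like polarizable continuum model of acetonitrile. Beside it stands a barrier of 26.4 kcal/mol in electronic energy above the complex of the two partners at ωB97M-V/def2-TZVP//B3LYP-D3(BJ)/ma-def2-SVP (with p functions on hydrogen) in a conductor-like polarizable continuum model of acetonitrile.

How much of the change in bond order is done at the transition state? The two forming and breaking bonds have made 49% of their change in bond order at the transition state, on average: by that measure (under 40% early, over 60% late) it is central; where it lies on the way, in per cent of the stretch, is another measure.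

Look again at S9-C3 and C3-Cl1. At 50% of the stretch of the path in which the bonds change the electronic energy at B3LYP-D3(BJ)/ma-def2-SVP (with p functions on hydrogen) in a conductor-like polarizable continuum model of acetonitrile is 18.5 kcal/mol above the complex of the two partners, with S9-C3 at 2.48 Å (bond order 0.39), C3-Cl1 at 2.47 Å (0.38).

The point at 50% of that stretch is not the path's end: its energy stands 23.7 kcal/mol above the minimum at the product end of the path. For the step as a whole, the calculation gives a reaction energy of -5.2 kcal/mol in electronic energy between the minima at the two ends of the path at B3LYP-D3(BJ)/ma-def2-SVP (with p functions on hydrogen) in a conductor-like polarizable continuum model of acetonitrile.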